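What does the step `COC(=O)O[C@@H:3]1[CH2:8][N:7](C)[C:4]1=O>>COC(=O)O[CH:3]=[CH2:8].C[N:7]=[C:4]=O` do to its bonds, and how high is its barrier in two kinds of calculation?

Two bonds have to break, C3-C4 and C8-N7, and no pair of atoms that stands apart in the reactant ends up joined. As drawn, from left to right, this step is a [2+2] cycloreversion of a beta-lactam to an alkene and an isocyanate.

Let us read the reactant slowly. It holds one four-membered ring, which runs C3, C8, N7, C4 and back to C3. C4 is a carbonyl carbon, with its oxygen double-bonded outside the ring. N7 carries a methyl group. C8 is a methylene carbon between C3 and N7. C3 carries one hydrogen and the oxygen of a methyl carbonate group, and it is the one stereocentre of the reactant.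

With C3-C4 and C8-N7 gone, the ring has opened into two molecules. C3-C8 rises to a double bond, which makes C8 a methylene end of the alkene and leaves C3 with no stereocentre. N7-C4 rises to a double bond, and C4 now bears two double bonds, one to N7 and one to its oxygen.

Both barriers are electronic energies in the gas phase, counted from the reactant at its lowest located minimum, on geometries from B3LYP-D3(BJ)/def2-SVP. This step's barrier is 59.9 kcal/mol at B3LYP-D3(BJ)/def2-SVP and 55.7 kcal/mol at B3LYP-D3(BJ)/def2-TZVP: it moves by -4.2 kcal/mol. Of its class 43 steps are computed alike: for them that move has a median of -4.8 kcal/mol, and eight of ten lie between -5.3 kcal/mol and -4.2 kcal/mol: this step lies at the upper edge of that span. The barrier at B3LYP-D3(BJ)/def2-TZVP of a next step computed alike is estimated by its barrier at B3LYP-D3(BJ)/def2-SVP with the class's median added, give or take 0.6 kcal/mol: eight of ten or more of the counted steps lay inside. This step's own barriers, 59.9 kcal/mol at B3LYP-D3(BJ)/def2-SVP and 55.7 kcal/mol at B3LYP-D3(BJ)/def2-TZVP, differ by 4.2 kcal/mol; once the median is added the distance is 0.6 kcal/mol (the sum: 55.1 kcal/mol): within the allowance. The 43 steps counted include this step.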